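Look at what sits on the reacting atoms in `CC/[CH:5]=[N+:9](/C)[O-:3].O=[N+]([O-])[C:6]1=[CH:4]CCC1>>CC[C@@H:5]1[N:9](C)[O:3][C@@H:4]2CCC[C@:6]12[N+](=O)[O-]`. C5 carries an ethyl group and one hydrogen, and it is double-bonded to N9. N9 carries a methyl group and O3, which bears the negative charge. C6 carries the nitro group and is double-bonded to C4, which carries one hydrogen. The alkene belongs to a five-membered carbon ring. Two bonds form, C5-C6 and O3-C4, while C5-N9 drops to a single bond and C6-C4 drops to a single bond.

The step drawn here, read from left to right, is a 1,3-dipolar cycloaddition of a nitrone to an alkene.

The group on the reacting carbon of the ring sits under the dipole's middle atom, and the ring that holds the reacting double bond points away from that atom.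

The forecaster reasoned that the nitro group on C6 would pull electron density out of the alkene and make it a good partner for the nitrone. It expected the quaternary carbon at C6 and the ethyl group on C5 to work against the new C5-C6 bond. The forecaster reasoned that trading a pi bond and a dipole for two new single bonds would release energy. It expected the quaternary centre and the lost conjugation between nitro group and alkene to temper that release.

The setting, unless another is named: electronic energy, ωB97M-V/def2-TZVP//B3LYP-D3(BJ)/def2-SVP, the gas phase, with a barrier measured from the separated molecules. On that footing the calculation finds a 5.9 kcal/mol barrier in electronic energy above the separated molecules at ωB97M-V/def2-TZVP//B3LYP-D3(BJ)/def2-SVP in the gas phase. The blind forecast of 13.0 kcal/mol for the barrier in electronic energy above the separated molecules at ωB97M-V/def2-TZVP//B3LYP-D3(BJ)/def2-SVP in the gas phase proved 7.1 kcal/mol too high.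

That figure is bare electronic energy, so the vibrations come next. Zero-point energy is the vibrational energy that a molecule keeps even at absolute zero. Including it gives a 7.4 kcal/mol barrier in electronic energy with zero-point energy above the separated molecules at ωB97M-V/def2-TZVP//B3LYP-D3(BJ)/def2-SVP in the gas phase. Enthalpy comes next, with a 6.8 kcal/mol barrier in enthalpy above the separated molecules at ωB97M-V/def2-TZVP//B3LYP-D3(BJ)/def2-SVP in the gas phase. Free energy brings a 21.3 kcal/mol barrier in free energy (harmonic, 1 atm) above the separated molecules at ωB97M-V/def2-TZVP//B3LYP-D3(BJ)/def2-SVP in the gas phase. The barrier, counted from the separated molecules, rises by 15.4 kcal/mol when free energy (harmonic, 1 atm) takes the place of electronic energy at B3LYP-D3(BJ)/def2-SVP in the gas phase. A change in the treatment of the low modes brings a 21.7 kcal/mol barrier in free energy (low modes after Grimme, 1 atm) above the separated molecules at ωB97M-V/def2-TZVP//B3LYP-D3(BJ)/def2-SVP in the gas phase. A change of standard state then gives a 19.4 kcal/mol barrier in free energy (harmonic, 1 M) above the separated molecules at ωB97M-V/def2-TZVP//B3LYP-D3(BJ)/def2-SVP in the gas phase and a 19.8 kcal/mol barrier in free energy (low modes after Grimme, 1 M) above the separated molecules at ωB97M-V/def2-TZVP//B3LYP-D3(BJ)/def2-SVP in the gas phase.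

All of these count from the separated molecules. The other starting point is the complex of the two partners, the minimum at the reactant end of the path. From there the calculation has a 15.1 kcal/mol barrier in electronic energy above the complex of the two partners at ωB97M-V/def2-TZVP//B3LYP-D3(BJ)/def2-SVP in the gas phase. Zero-point energy gives a 15.7 kcal/mol barrier in electronic energy with zero-point energy above the complex of the two partners at ωB97M-V/def2-TZVP//B3LYP-D3(BJ)/def2-SVP in the gas phase. Enthalpy gives a 14.5 kcal/mol barrier in enthalpy above the complex of the two partners at ωB97M-V/def2-TZVP//B3LYP-D3(BJ)/def2-SVP in the gas phase. The free-energy figures include a 19.0 kcal/mol barrier in free energy (harmonic, 1 atm) above the complex of the two partners at ωB97M-V/def2-TZVP//B3LYP-D3(BJ)/def2-SVP in the gas phase and a 17.6 kcal/mol barrier in free energy (low modes after Grimme, 1 atm) above the complex of the two partners at ωB97M-V/def2-TZVP//B3LYP-D3(BJ)/def2-SVP in the gas phase.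

The distance between the two zeros has its own figure. Counted from the complex of the two partners the barrier in electronic energy at B3LYP-D3(BJ)/def2-SVP in the gas phase is 12.0 kcal/mol higher than counted from the separated molecules. One caution: in a basis of this size each partner borrows the other's basis functions once the two are close, which lowers the complex and the transition state by a few kcal/mol against the separated molecules (basis-set superposition).

Now to where the step leads. The path has a reaction energy of -19.0 kcal/mol in electronic energy between the minima at the two ends of the path at B3LYP-D3(BJ)/def2-SVP in the gas phase. The step has a reaction energy of -25.6 kcal/mol in electronic energy between the minima at the two ends of the path at ωB97M-V/def2-TZVP//B3LYP-D3(BJ)/def2-SVP in the gas phase. The calculation shows a reaction energy of -36.5 kcal/mol in electronic energy between the separate, relaxed molecules of the two sides at ωB97M-V/def2-TZVP//B3LYP-D3(BJ)/def2-SVP in the gas phase. The blind forecast of -30.0 kcal/mol for the reaction energy in electronic energy between the separate, relaxed molecules of the two sides at ωB97M-V/def2-TZVP//B3LYP-D3(BJ)/def2-SVP in the gas phase proved 6.5 kcal/mol too high.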